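Which bonds have to be made and broken in `CC(=O)O/[CH:4]=[CH:6]/[CH:8]=[CH2:2].C=C[CH:5]=[O:7]>>C=C[C@@H:5]1[CH2:2][CH:8]=[CH:6][C@@H:4](OC(C)=O)[O:7]1`, and what does the calculation give for this step?

As drawn, from left to right, this step is a hetero-Diels-Alder reaction of a diene with a heterodienophile.

C2-C5 and C4-O7 are the two bonds that form. C2 is the methylene end of the diene `[CH2:2]=[CH:8]/[CH:6]=[CH:4]/OC(C)=O`, a chain of four carbons, C4, C6, C8 and C2, with a double bond at each end of the chain. C4, at the other end, carries the acetoxy group through its ester oxygen. C5 and O7 are the carbon and the oxygen of the aldehyde group of the heterodienophile `C=C[CH:5]=[O:7]`, and C5 also carries a vinyl group. C5-O7 drops to a single bond. C2-C8 drops to a single bond, and so does C6-C4, while C8-C6 rises to a double bond. The product `C=C[C@@H:5]1[CH2:2][CH:8]=[CH:6][C@@H:4](OC(C)=O)[O:7]1` is a ring of six atoms, O7, C5, C2, C8, C6 and C4, with O7 as its one oxygen. In this ring, C4 is bonded to both O7 and the ester oxygen, and C5 is bonded to O7 and the vinyl group. C2 is a ring methylene. C4 and C5 each keep one hydrogen and are drawn as stereocentres.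

The two levels differ in how the energy is computed, not in the structures: the geometries are those of B3LYP-D3(BJ)/def2-SVP; by reaction energy is meant the difference between the separate, relaxed molecules of the two sides; the comparison is of electronic energies in the gas phase. The reaction energy of this step is -20.3 kcal/mol at B3LYP/def2-SVP, -27.0 kcal/mol at B3LYP-D3(BJ)/def2-SVP; the shift is -6.7 kcal/mol. Among the 648 steps counted for this class, shifts run from -8.3 kcal/mol to -5.1 kcal/mol in eight cases of ten, with a median of -6.7 kcal/mol; among those counted, this step lies inside that span. For a further step of this class, its reaction energy at B3LYP/def2-SVP less 6.7 kcal/mol stands for the one at B3LYP-D3(BJ)/def2-SVP, usually to within 1.6 kcal/mol, that span's farthest reach from its median; it is the shift's spread that the margin measures: how near either level comes to the true value is another matter. Worked on this step, -20.3 kcal/mol less 6.7 kcal/mol makes -27.0 kcal/mol: the value at B3LYP-D3(BJ)/def2-SVP, to the tenth.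

How often such an estimate holds was counted on some computed cases of the class; for further cases it may hold less often.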